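How far along is the breaking bond when this step reaches its transition state?

I write the reaction down: `CO[C:3]1=[N:7][C@H:9](C(C)(C)C)[CH2:2]1>>CO[C:3](/[N:7]=[CH:9]/C(C)(C)C)=[CH2:2]`.

As drawn, from left to right, this step is a four-electron ring opening of a 1-azetine.

I read the left side now. The reactant holds a four-membered ring. The ring atoms are C3, N7, C9 and C2. C3 carries the methoxy group and a double bond to N7. C9 carries the tert-butyl group. C2 is a methylene.

Then the right side. The ring is gone. C2 is a methylene end on C3, and C3 keeps the methoxy group. N7 links C3 to C9, and C9 keeps the tert-butyl group.

I list the changes. C2-C9 breaks. C2-C3 rises to a double bond. N7-C9 rises to a double bond. C3-N7 drops to a single bond. That is four bonds to track, all around one ring.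

Three questions stay open for me. Does the breaking bond move alone, or do the other three move with it? Does charge shift between its two ends? Where does the transition state lie between reactant and product?

I need the conventions for bonds and charges. Bond orders are Wiberg bond orders in the IAO basis and charges are IAO charges, at B3LYP-D3(BJ)/def2-SVP.

I begin with the breaking bond itself. The path opens with a C2-C9 distance of 1.57 Å at the reactant end of the path, and the saddle point has a C2-C9 distance of 2.18 Å at the transition state. Its bond order gives the progress. I note C2-C9 with a bond order of 0.54, and C2-C9 has covered 48% of the way to its product bond order.

Now the other three. For the two bonds that end up double, I note C2-C3 with a bond order of 1.29 and N7-C9 with a bond order of 1.32. The old double bond stands as C3-N7 with a bond order of 1.45.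

Next I check the charges, one end at a time. One end of the breaking bond shows C2 with a charge of -0.30 e at the reactant end of the path and C2 with a charge of -0.41 e at the transition state. The other end shows C9 with a charge of 0.03 e at the reactant end of the path and C9 with a charge of 0.08 e at the transition state.

I place the saddle point on the path. The transition state is central. The structure there has a single imaginary frequency of 556i cm-1. I also want the shape of the whole path. The path has a single stage.

That leaves the energies, and I fix their terms. The level is PBE0-D3(BJ)/def2-TZVP//B3LYP-D3(BJ)/def2-SVP in the gas phase and the energies are given in electronic energy, unless something else is named; a barrier is counted from the reactant at its lowest located minimum.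

How high is the saddle point? The calculation gives a barrier of 36.2 kcal/mol in electronic energy above the reactant at its lowest located minimum at PBE0-D3(BJ)/def2-TZVP//B3LYP-D3(BJ)/def2-SVP in the gas phase.

Where does the step end? It closes with a reaction energy of 4.1 kcal/mol in electronic energy between the separate, relaxed molecules of the two sides at PBE0-D3(BJ)/def2-TZVP//B3LYP-D3(BJ)/def2-SVP in the gas phase.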